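In `CC(=O)[N-:2]/[N+:4](C)=[N:3]/C.Cl[C:7]#[CH:8]>>CC(=O)[N:2]1[N:4](C)[N:3](C)[C:7](Cl)=[CH:8]1`, an acetyl group sits on N2, a methyl group on N4 and another on N3, a chlorine on C7 and a hydrogen on C8. The step drawn here, read from left to right, is a 1,3-dipolar cycloaddition of an azimine to an alkyne.

The azimine on the left is an open chain of three nitrogens in the sequence N2, N4, N3. N2 carries a formal negative charge and N4 a formal positive charge; a single bond links N2 to N4, and a double bond links N4 to N3. The other molecule has just two carbons, C7 and C8, joined by a triple bond. The product on the right is one neutral molecule built on a five-membered ring of three nitrogens and two carbons, with no formal charge on any atom. Two bonds are new. N3-C7 forms between the methyl-bearing nitrogen and the chlorine-bearing carbon, and N2-C8 forms between the acetyl-bearing nitrogen and the hydrogen-bearing carbon. N3-N4 drops to a single bond, and C7-C8 drops to a double bond, the one double bond of the ring. No bond of the drawing breaks, and each of the three nitrogens in the product has three single bonds.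

All energies are electronic energies in the gas phase; by reaction energy is meant the difference between the separate, relaxed molecules of the two sides; one set of geometries, optimised at B3LYP-D3(BJ)/def2-SVP, serves both levels. This step's reaction energy reads -61.8 kcal/mol at B3LYP/def2-SVP and -68.9 kcal/mol at B3LYP-D3(BJ)/def2-SVP, a shift of -7.1 kcal/mol. Over 413 counted steps of this class, the same change of level shifts the reaction energy by -8.1 kcal/mol in the median, by -9.8 kcal/mol to -6.8 kcal/mol in eight of ten; this step is among those counted and lies inside that span. For a further step in this class, the estimate of the reaction energy at B3LYP-D3(BJ)/def2-SVP is the value at B3LYP/def2-SVP less 8.1 kcal/mol, usually to within 1.7 kcal/mol, as far as that span reaches from the median; what the margin covers is the shift's spread among the counted steps, not the error of either level. Worked on this step, -61.8 kcal/mol less 8.1 kcal/mol makes -69.9 kcal/mol; at B3LYP-D3(BJ)/def2-SVP the calculation gives -68.9 kcal/mol; the difference, 1.0 kcal/mol, is inside the margin.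

How often such an estimate holds was counted on some computed cases of the class; for further cases it may hold less often.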